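Start at the reacting carbon in `C/N=C1\OC[O:9][CH2:1]1>>C/N=C1\OC[O+:9]=[C-:1]1.[H][H]`: on the left, C1 is a ring methylene holding H1a and H1b, with the ring oxygen O9 on one side and, on the other, the ring carbon that bears the exocyclic imine with the methyl group on its nitrogen. The steps classed with this one are steps that start from one molecule, taken from two public data sets and computed anew; they share one pattern of bonds with it: a hydrogen-hydrogen bond forms, two carbon-hydrogen bonds break and a carbon-oxygen single bond becomes a double bond. Membership goes by the changing bonds and by which of them share an atom, not by what else the molecule bears; the largest member has 8 non-hydrogen atoms. The reactant `C/N=C1/[CH2:1][O:9]CO1` is a single neutral molecule built on a five-membered ring of two oxygens and three carbons. Past O9 the ring runs on through a second methylene and the other ring oxygen to the imine carbon. O9 carries two single bonds, one to C1 and one to that second methylene, and no formal charge. C1-H1a and C1-H1b both break, and H1a-H1b forms in the same step, so both hydrogens of C1 become one molecule of dihydrogen, `[H][H]`. C1-O9 rises to a double bond. What is new in `C/N=C1/[C-:1]=[O+:9]CO1`: C1 bears no hydrogen and a formal minus charge, and O9, doubly bonded to C1, bears a formal plus charge. At the saddle point three of the four named atoms form a ring, C1, H1a and H1b, and O9 lies outside it. In this class one molecule passes through the saddle point; level, geometries and harmonic frequencies: B3LYP-D3(BJ)/def2-SVP; an ideal gas, 298.15 K, 1 atm; barriers count from the minimum at the reactant end of the path. The Gibbs free energy of activation is the electronic barrier plus the changes in zero-point energy and thermal enthalpy, plus the entropy term, which is minus the temperature times the change in entropy. In free energy the barrier of this step reads 80.0 kcal/mol, in electronic energy 86.7 kcal/mol: they differ by the correction, -6.7 kcal/mol. One molecule keeps its translation and nearly all its rotation: the entropy term alone comes to -0.2 kcal/mol. 64 steps counted for the class: a median correction of -6.5 kcal/mol, four in five between -7.2 kcal/mol and -6.1 kcal/mol; this step's correction lies inside that range. An estimate for a further step of the class: its electronic barrier with 6.5 kcal/mol taken off, give or take 0.7 kcal/mol; at least four counted steps in five bear that out. Tried on this step: 86.7 kcal/mol with 6.5 kcal/mol taken off comes to 80.2 kcal/mol; the calculation gives 80.0 kcal/mol: 0.2 kcal/mol off, inside the margin.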